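`C/[C:8](=[CH:7]/[CH-:6][N+:5](C1CCC1)=[CH2:4])[CH3:10]`

Let us begin with the drawing on the left and walk along the chain from the nitrogen. N5 has three neighbours: the cyclobutyl ring, the methylene carbon C4, to which it is double-bonded, and C6. N5 bears a formal positive charge and C6 a formal negative charge, so the two charges stand on adjacent atoms. C6 is joined to C7, and C7 is double-bonded to C8. C8 carries two methyl groups. One of them is C10, and H10 is one of the three hydrogens on C10. The cyclobutyl ring has four carbons. Here is the step, with the reacting atoms labelled: `C/[C:8](=[CH:7]/[CH-:6][N+:5](C1CCC1)=[CH2:4])[CH3:10]>>C[C:8](/[CH:7]=[CH:6]\[N:5](C1CCC1)[CH3:4])=[CH2:10]`.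

As drawn, from left to right, this step is a [1,6] shift of hydrogen from a methyl group, cis to the dipole on the far carbon of the vinyl group, to the methylene end of a vinyl azomethine ylide, giving an N-methyl-1-aminodiene.

Now we go through the two sides atom by atom. The former H10 sits on C4 on the right, so H10-C4 forms and H10-C10 breaks. C10 is a methylene carbon on the right, and C10-C8 rises to a double bond. C8-C7 drops to a single bond, C7-C6 rises to a double bond, and N5-C4 drops to a single bond. The formal charges on N5 and C6 are gone on the right. The cyclobutyl ring and the other methyl group on C8 are drawn alike on both sides.

For energies and bond orders we turn to the calculation. What follows is electronic energy at B3LYP-D3(BJ)/def2-SVP in the gas phase, with each barrier counted from the minimum at the reactant end of the path, wherever nothing else is named. The bond orders are of Wiberg's kind, in the IAO basis and the charges are IAO charges. Along the path the bonds change in one stage.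

Take H10 and its two carbons, C10 and C4. At 5% of the stretch of the path in which the bonds change, the electronic energy at B3LYP-D3(BJ)/def2-SVP in the gas phase is 1.0 kcal/mol above the minimum at the reactant end of the path, with H10-C4 at 1.93 Å (bond order 0.10), H10-C10 at 1.13 Å (0.84).

Where does the transition state lie? The transition state is reached at 42% of the stretch of the path in which the bonds change.

How far have H10-C4 and H10-C10 changed there? The two forming and breaking bonds have made 35% of their change in bond order at the transition state, on average: by that measure (under 40% early, over 60% late) it is early; where it lies on the way, in per cent of the stretch, is another measure.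

How high is the barrier? The calculation finds a barrier that comes to 3.6 kcal/mol in electronic energy above the minimum at the reactant end of the path at B3LYP-D3(BJ)/def2-SVP in the gas phase. Beside it stands a barrier that comes to 6.4 kcal/mol in electronic energy above the minimum at the reactant end of the path at ωB97M-V/def2-TZVP//B3LYP-D3(BJ)/def2-SVP in the gas phase.

We return to H10, C4 and C10 once more: at 42% of the stretch of the path in which the bonds change, the electronic energy at B3LYP-D3(BJ)/def2-SVP in the gas phase is 3.6 kcal/mol above the minimum at the reactant end of the path, with H10-C4 at 1.52 Å (bond order 0.35), H10-C10 at 1.28 Å (0.58).

From the point at 42% of that stretch the energy has 25.9 kcal/mol yet to fall to the minimum at the product end of the path. The step carries a reaction energy of -22.3 kcal/mol in electronic energy between the minima at the two ends of the path at B3LYP-D3(BJ)/def2-SVP in the gas phase.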